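`COC[C:9]1=[CH:8][C@H:7](c2ccccc2)[N:6]=[N:2][CH2:1]1`

The bonds to settle are C7-N6 and C1-N2, which break, and four others that change their order, all between the labelled atoms of `COC[C:9]1=[CH:8][C@H:7](c2ccccc2)[N:6]=[N:2][CH2:1]1>>COC[C:9](/[CH:8]=[CH:7]\c1ccccc1)=[CH2:1].[N:6]#[N:2]`. The step drawn here, read from left to right, is a retro-Diels-Alder loss of dinitrogen from a 3,6-dihydropyridazine to a diene.

The reactant, `COCC1=C[C@H](c2ccccc2)N=NC1`, is a six-membered ring of four carbons and two nitrogens. Going round it with the labels of `COC[C:9]1=[CH:8][C@H:7](c2ccccc2)[N:6]=[N:2][CH2:1]1`, C1 is bonded to N2, N2 is double-bonded to N6, N6 is bonded to C7, C7 is bonded to C8, C8 is double-bonded to C9, and C9 closes the ring back to C1. The products are the diene `C=C(/C=C\c1ccccc1)COC` and dinitrogen, `N#N`.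

C7-N6 breaks. C1-N2 breaks. Those two bonds join the nitrogen pair to the carbons, so the pair leaves the ring as one molecule. No bond forms between atoms that were apart in the reactant: everything else is a change of order among atoms already bonded to each other. C7-C8 rises to a double bond. C9-C1 rises to a double bond. C8-C9 drops to a single bond. N2-N6, drawn as a double bond in the ring, stands as the triple bond of dinitrogen in the product. The carbon chain C1, C9, C8, C7 stays in one piece, and its double bond moves from the middle of the chain to its two ends.

What sits on these atoms? C7 bears a phenyl group and one hydrogen, and it is the stereocentre of the reactant. In the diene that stereocentre is gone, and C7 is an alkene carbon with the phenyl group and one hydrogen. C8 bears one hydrogen and no other group. C9 bears the methoxymethyl group and no hydrogen, and it stands next to C1 and C8. C1 bears two hydrogens and ends as the terminal methylene carbon of the diene. The two carbons that give up nitrogen therefore carry different things: C7 has the phenyl group, C1 has hydrogens alone. As drawn, the C7-C8 double bond of the product is cis, with the phenyl group and C9 on the same side. No bond inside the phenyl group or the methoxymethyl group changes.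

At B3LYP-D3(BJ)/def2-SVP in the gas phase: electronic energies, counted from the minimum at the reactant end of the path; a bond's progress is the share made of its change in Wiberg bond order between the path's two ends. The step has a barrier of 8.9 kcal/mol and a reaction energy of -33.3 kcal/mol. At the saddle point C7-N6 measures 1.93 Å (bond order 0.52) and C1-N2 measures 1.73 Å (bond order 0.66). On the mean the two breaking bonds have come 37% of their way at the saddle point; the 274 steps of its class computed alike show a median of 38%, eight of ten between 35% and 41%: this step lies inside that span. Cut in two at their median reaction energy, -31.5 kcal/mol, these steps stand so: the more downhill half has its saddle points at a median of 38%, the other half at 39%: within a point of each other: in this class the two halves do not part; this step is of the more downhill half. Its class beside two others computed alike, in the order of their median reaction energies; each gives that median and the median of how far the bonds have come at the saddle points: this step's class, 274 steps: -31.5 kcal/mol, 38%; a transfer of two hydrogens from formic acid to an imine, drawn as one step, 37 steps: -17.3 kcal/mol, 50%; a cheletropic loss of sulfur dioxide from a 3-sulfolene to a diene, 408 steps: +1.1 kcal/mol, 54%. Within 3 points of the median of this step's class: there lie eight of ten or more of its steps, and so much a next step of the class has to allow for. At the more reliable ωB97M-V/def2-TZVP the median reaction energy for the cheletropic loss of sulfur dioxide from a 3-sulfolene to a diene would be about +14 kcal/mol in place of +1.1 kcal/mol.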